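What happens to the bonds in `C=C[CH2:9][NH:4][C:5](C)(C)[CH3:8]>>C=C/[CH:9]=[NH+:4]/[C-:5](C)C.[CH4:8]`, and how firmly can I hold on to its barrier?

C8-H9 has to be made, and C5-C8 and C9-H9 have to be broken. Steps of two public data sets, computed anew, with the same pattern of forming, breaking and order-changing bonds between the same elements make up its class.

Let's read the reactant with care, because everything in this step happens inside one molecule, an open-chain secondary amine. Its nitrogen, N4, carries one hydrogen and two carbon groups. On one side stands C9, a methylene carbon that holds H9, a second hydrogen and a vinyl group. On the other side stands C5, which bears three methyl groups, so the nitrogen carries a tert-butyl group. C8 is the carbon of one of those three methyl groups.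

Now take the named atoms in turn. C5-C8 breaks, and that methyl group leaves C5. C9-H9 breaks, and H9 leaves C9. In the same step C8-H9 forms as the new bond, and C8, with its three original hydrogens and the former H9, comes away as methane, the second product.

The other product keeps the rest of the molecule as one chain. New in it is a double bond between C9 and N4. C9 now bears one hydrogen and the vinyl group, N4 bears its hydrogen and a formal positive charge, and C5 bears two methyl groups and a formal negative charge. The vinyl group itself is drawn unchanged on both sides of the reaction, and this product has no net charge.

Geometries from B3LYP-D3(BJ)/def2-SVP; on them electronic energies in the gas phase, barriers from the minimum at the reactant end of the path. The barrier of this step: 70.9 kcal/mol at B3LYP/def2-SVP; 70.5 kcal/mol at B3LYP-D3(BJ)/def2-SVP; the move, -0.4 kcal/mol. Of its class 79 steps are computed alike: for them that move has a median of -0.2 kcal/mol, and eight of ten lie between -0.6 kcal/mol and +0.7 kcal/mol: this step lies inside that span. Between B3LYP/def2-SVP and B3LYP-D3(BJ)/def2-SVP the class's median move is small, -0.2 kcal/mol: on a next step of this class computed alike it is the allowance that counts: 0.9 kcal/mol around the barrier at B3LYP/def2-SVP with the median added, as in eight of ten or more of these steps. For this step too the sum came within the allowance: 70.7 kcal/mol, 0.2 kcal/mol from its barrier at B3LYP-D3(BJ)/def2-SVP; taken as it is, the barrier at B3LYP/def2-SVP misses that at B3LYP-D3(BJ)/def2-SVP by 0.4 kcal/mol; this step is itself among the 79 steps counted. B3LYP-D3(BJ)/def2-SVP puts this step's barrier too low: on the same geometries ωB97M-V/def2-TZVP gives 79.1 kcal/mol.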